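Student: I keep seeing several numbers for one and the same saddle point, so which of them is "the barrier"?

Tutor: Let us start with the structures, and then take the numbers one at a time. Here is the step: `c1csc([C:2]#[N+:8][O-:5])c1.CO[CH:4]=[CH2:9]>>CO[C@H:4]1[C:2](c2cccs2)=[N:8][O:5][CH2:9]1`. The thiophene ring sits on C2, which is joined to N8, and N8 is joined to O5. On the other partner, the methoxy group sits on C4, and C9 is a methylene end. C2-C4 and O5-C9 are the two bonds that form, C2-N8 drops from a triple to a double bond, and C4-C9 drops to a single bond. The atoms C2, N8, O5, C9 and C4 make up a five-membered ring in the product.

As drawn, from left to right, this step is a 1,3-dipolar cycloaddition of a nitrile oxide to an alkene.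

Now we can put the questions. How high does the saddle point lie? Which kind of energy is being counted? From which starting point does the count run?

Unless something else is named, an energy here is an electronic energy at ωB97M-V/def2-TZVP on geometries from B3LYP-D3(BJ)/def2-SVP in the gas phase and a barrier is counted from the separated molecules. For this pair of molecules, the climb comes out as a barrier of 17.4 kcal/mol in electronic energy above the separated molecules at ωB97M-V/def2-TZVP//B3LYP-D3(BJ)/def2-SVP in the gas phase.

Now walk along the kinds of energy, keeping the same starting point. The first stop on that walk is a barrier of 18.0 kcal/mol in electronic energy with zero-point energy above the separated molecules at ωB97M-V/def2-TZVP//B3LYP-D3(BJ)/def2-SVP in the gas phase. The second stop is a barrier of 17.5 kcal/mol in enthalpy above the separated molecules at ωB97M-V/def2-TZVP//B3LYP-D3(BJ)/def2-SVP in the gas phase. Then comes a barrier of 30.5 kcal/mol in free energy (harmonic, 1 atm) above the separated molecules at ωB97M-V/def2-TZVP//B3LYP-D3(BJ)/def2-SVP in the gas phase.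

The treatment of low modes after Grimme gives each vibration an entropy between that of a harmonic oscillator and that of a free rotor, closer to the rotor the softer the vibration, while zero-point energy and enthalpy stay harmonic. That treatment brings a barrier of 31.1 kcal/mol in free energy (low modes after Grimme, 1 atm) above the separated molecules at ωB97M-V/def2-TZVP//B3LYP-D3(BJ)/def2-SVP in the gas phase.

The standard state is the last thing to vary, and the calculation then has a barrier of 28.6 kcal/mol in free energy (harmonic, 1 M) above the separated molecules at ωB97M-V/def2-TZVP//B3LYP-D3(BJ)/def2-SVP in the gas phase. Beside it stands a barrier of 29.2 kcal/mol in free energy (low modes after Grimme, 1 M) above the separated molecules at ωB97M-V/def2-TZVP//B3LYP-D3(BJ)/def2-SVP in the gas phase.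

Now for the starting point. The two partners also form a complex, and that minimum is a second place to count from. From the complex, the climb to the saddle point is a barrier of 22.7 kcal/mol in electronic energy above the complex of the two partners at ωB97M-V/def2-TZVP//B3LYP-D3(BJ)/def2-SVP in the gas phase. The same complex gives a barrier of 24.1 kcal/mol in free energy (low modes after Grimme, 1 M) above the complex of the two partners at ωB97M-V/def2-TZVP//B3LYP-D3(BJ)/def2-SVP in the gas phase.

How far apart do the two starting points lie? Counted from the complex of the two partners the barrier in electronic energy at B3LYP-D3(BJ)/def2-SVP in the gas phase is 7.5 kcal/mol higher than counted from the separated molecules. The depth of the complex is no sharp number here: in a double-zeta basis close partners borrow each other's basis functions, and that lowers both the complex and the transition state by a few kcal/mol against the separated molecules.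

Finally, where does the step lead? The path ends with a -40.4 kcal/mol reaction energy in electronic energy between the minima at the two ends of the path at ωB97M-V/def2-TZVP//B3LYP-D3(BJ)/def2-SVP in the gas phase. The geometry level has a -31.0 kcal/mol reaction energy in electronic energy between the minima at the two ends of the path at B3LYP-D3(BJ)/def2-SVP in the gas phase.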